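Let us write the step on the board and take it slowly: `O=[S@:6]1[CH2:1][C:8](c2cccnc2)=[CH:9][CH2:5][O:4]1>>O=[S:6]=[O:4].c1cncc([C:8](=[CH2:1])[CH:9]=[CH2:5])c1`. The forecaster thought of sulfur straight away: C1-S6 should be the longer and weaker of the two ring bonds that open, and it should also be the more polarizable. C5-O4 should be shorter and stiffer, and it should give way later.

As drawn, from left to right, this step is a retro-hetero-Diels-Alder loss of sulfur dioxide from a sultine to a diene.

Before going on, we read the drawing. S6, C1, C8, C9, C5 and O4 make a ring of six atoms, and S6 carries one further oxygen outside that ring. C8 bears a pyridine ring, and C8 and C9 share the double bond of the six-membered ring. Two bonds break, C1-S6 and C5-O4. C8-C9 drops to a single bond, while C1-C8 and C9-C5 each rise to a double bond, and O4-S6 rises to a double bond as well. On the right of the arrow, four carbons make up a chain with two double bonds and the pyridine ring still on C8. S6 leaves with both its oxygens as a small molecule of its own.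

Back to the forecast, then. The forecaster guessed a definite distance for each of the two breaking bonds at the transition state. The forecaster reasoned that the pyridine ring would conjugate with the developing diene, and that this should lower the barrier a little. The forecaster concluded with a definite figure for that barrier. The forecaster judged the step only mildly uphill on the electronic surface, and it argued that the gain of diene conjugation should offset the loss of the two ring bonds. It concluded that the transition state should be central.

We pin those guesses in the corner of the board and turn to the calculation. The path has a single stage, and the saddle point on it has a single imaginary frequency of 360i cm-1.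

We begin at the sulfur end of the ring, where the optimised structures give a C1-S6 distance of 1.85 Å at the reactant end of the path and a C1-S6 distance of 2.21 Å at the transition state. The forecast of 2.45 Å for C1-S6 was 0.24 Å too long.

At the oxygen end of the ring we read a C5-O4 distance of 1.43 Å at the reactant end of the path and a C5-O4 distance of 2.02 Å at the transition state. For this second distance, the forecast of 2.00 Å for C5-O4 was 0.02 Å too short, which counts as a hit.

Now the motion across the saddle point, which we can divide between the same two bonds: of the stretching of the two breaking bonds in the imaginary mode, C1-S6 makes up 24%.

Distances alone leave us short of a yardstick for the electrons, so we bring one in: the bond orders are of Wiberg's kind, in the IAO basis and the charges are IAO charges, at B3LYP-D3(BJ)/def2-SVP. At the saddle point the two breaking bonds stand at a C1-S6 bond order of 0.45 at the transition state and a C5-O4 bond order of 0.36. Along the carbon chain we find a C1-C8 bond order of 1.32, a C9-C5 bond order of 1.46 and a C8-C9 bond order of 1.39. The link between sulfur and the ring oxygen comes to an O4-S6 bond order of 1.11.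

Let us look at the two atoms of that link as well. The calculation places a charge of -0.56 e on O4 at the reactant end of the path and a charge of -0.70 e on O4 at the transition state. Its neighbour carries a charge of 1.25 e on S6 at the reactant end of the path and a charge of 1.28 e on S6 at the transition state.

Where on the road from ring to fragments does the saddle point stand? C1-S6 has made 52% of its change in bond order, and C5-O4 has made 63% of its change in bond order. The guess that C5-O4 would give way later does not hold: that bond is the further along of the two. The two breaking bonds have made 58% of their change in bond order on average, with a synchronicity of 0.90 at the transition state. The blind forecast that the transition state would be central holds: the transition state is central.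

That leaves the energies, which we have kept for the end of the board. The level is ωB97M-V/def2-TZVP//B3LYP-D3(BJ)/def2-SVP in the gas phase and the energies are given in electronic energy, unless something else is named; a barrier is counted from the reactant at its lowest located minimum. Going from the ring to the two fragments, the step has a reaction energy in electronic energy between the separate, relaxed molecules of the two sides at ωB97M-V/def2-TZVP//B3LYP-D3(BJ)/def2-SVP in the gas phase that comes to 10.0 kcal/mol.

Then the height of the saddle point itself. On the geometries optimised at B3LYP-D3(BJ)/def2-SVP, the saddle point's and those of the minima on both sides, the barrier in electronic energy above the reactant at its lowest located minimum in the gas phase comes to 18.9 kcal/mol at B3LYP-D3(BJ)/def2-SVP, 14.1 kcal/mol at B3LYP-D3(BJ)/def2-TZVP, 24.0 kcal/mol at M06-2X/def2-TZVP, 24.6 kcal/mol at PBE0-D3(BJ)/def2-SVP and 23.2 kcal/mol at ωB97M-V/def2-TZVP. The blind forecast of 23.0 kcal/mol for the barrier in electronic energy above the reactant at its lowest located minimum at ωB97M-V/def2-TZVP//B3LYP-D3(BJ)/def2-SVP in the gas phase was 0.2 kcal/mol too low, which counts as a hit.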